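A: The bonds to make and break stand in the drawing, `FC(F)(F)C1(C(F)(F)F)CC[C:7](=[O+:4][O-:8])[CH2:2]C1>>FC(F)(F)C1(C(F)(F)F)CC[C:7]([O:4][OH:8])=[CH:2]C1`: H2-O8 forms and H2-C2 breaks. As drawn, from left to right, this step is a 1,4-shift of a hydrogen from the syn alkyl group of a carbonyl oxide to its end oxygen.

B: Trace the atoms for me. What links the carbon that gives up the hydrogen to the oxygen that takes it?

A: C2 is bonded to C7, C7 to O4 and O4 to O8, so H2 passes between the two ends of that chain. O4 carries the formal positive charge on the left and O8 the formal negative one; on the right both oxygens are neutral.

B: Then the drawing has to change elsewhere as well. Which other bonds?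

A: C2-C7 rises to a double bond and C7-O4 drops to a single bond. The ring has six carbons as drawn, and one of them carries two trifluoromethyl groups.

B: Good, that is the step. Now the open points. How high is the saddle point? Counted from which starting point? Does the figure move when the geometries stay and the energy is taken at other levels? And where does the step end?

A: One at a time. Unless something else is named, barriers are counted from the reactant at its lowest located minimum and given in electronic energy, in the gas phase, at ωB97M-V/def2-TZVP//B3LYP-D3(BJ)/def2-SVP. The calculation finds a 14.1 kcal/mol barrier at ωB97M-V/def2-TZVP//B3LYP-D3(BJ)/def2-SVP in the gas phase, in electronic energy, above the reactant at its lowest located minimum.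

B: That count begins at the reactant at its lowest located minimum. What about the minimum at the reactant end of the path, which is a starting point of its own?

A: That starting point comes with a 14.2 kcal/mol barrier at ωB97M-V/def2-TZVP//B3LYP-D3(BJ)/def2-SVP in the gas phase, in electronic energy, above the minimum at the reactant end of the path.

B: Now hold the geometries fixed and change the level. What does each one give?

A: On the geometries optimised at B3LYP-D3(BJ)/def2-SVP, the saddle point's and those of the minima on both sides, the barrier in electronic energy above the reactant at its lowest located minimum in the gas phase comes to 14.7 kcal/mol at B3LYP-D3(BJ)/def2-SVP, 16.7 kcal/mol at ωB97X-D/6-311+G(d,p), 14.5 kcal/mol at ωB97X-D/def2-SVP, 15.9 kcal/mol at ωB97X-D/def2-TZVP and 14.1 kcal/mol at ωB97M-V/def2-TZVP.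

B: Take the level of the geometry as the reference. Which shifts does that reference give?

A: With B3LYP-D3(BJ)/def2-SVP as the reference, ωB97X-D/6-311+G(d,p)//B3LYP-D3(BJ)/def2-SVP gives a barrier, counted from the reactant at its lowest located minimum, that is 2.0 kcal/mol higher, in electronic energy in the gas phase.

B: And the next?

A: With B3LYP-D3(BJ)/def2-SVP as the reference, ωB97X-D/def2-TZVP//B3LYP-D3(BJ)/def2-SVP gives a barrier, counted from the reactant at its lowest located minimum, that is 1.2 kcal/mol higher, in electronic energy in the gas phase.

B: One more.

A: With B3LYP-D3(BJ)/def2-SVP as the reference, ωB97X-D/def2-SVP//B3LYP-D3(BJ)/def2-SVP moves the barrier, counted from the reactant at its lowest located minimum, by no more than 0.2 kcal/mol, in electronic energy in the gas phase: the two values count as about the same.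

B: Leave the climb there. On the right-hand side, the former H2 is bonded to O8 and C7 still holds O4. What does the step lead to?

A: It leads to `OOC1=CCC(C(F)(F)F)(C(F)(F)F)CC1`. The step closes with a -19.7 kcal/mol reaction energy at B3LYP-D3(BJ)/def2-SVP in the gas phase, in electronic energy, between the minima at the two ends of the path. The calculation gives a -22.6 kcal/mol reaction energy at ωB97M-V/def2-TZVP//B3LYP-D3(BJ)/def2-SVP in the gas phase, in electronic energy, between the minima at the two ends of the path.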